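The forecaster could see the structures, the bonds that change, the level and the medium, and it could see no number from the calculation. The reactant `CC(C)(C)[C:5]1=[CH:4][CH2:6][O:9][C:2](=O)[CH2:3]1` is a six-membered ring. C5 carries the tert-butyl group and a double bond to C4, C4 is joined to the methylene carbon C6, C6 to the ring oxygen O9, O9 to the carbonyl carbon C2, C2 to the methylene carbon C3, and C3 is bonded back to C5. The products are the diene `C=CC(=C)C(C)(C)C`, which keeps the tert-butyl group, and carbon dioxide, `O=C=O`.

As drawn, from left to right, this step is a retro-hetero-Diels-Alder loss of carbon dioxide from a 3,6-dihydro-2-pyranone to a diene.

Which bonds have to change? C3-C2 and C6-O9 break. C3-C5 rises to a double bond, C4-C6 rises to a double bond, O9-C2 rises to a double bond, and C5-C4 drops to a single bond. The four carbons C3, C5, C4 and C6 end up as the chain of the diene, and C2 and O9 end up in the carbon dioxide.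

What could be told from the structures alone? The forecaster reasoned that the two breaking bonds were not equivalent. It judged C6-O9 the weaker of the pair because it was an allylic carbon-oxygen single bond. It expected C6-O9 to be the more stretched at the transition state. It expected the ordinary carbon-carbon bond C3-C2 to trail behind. It guessed a separate length for each of the two bonds. The forecaster argued that the transition state would still demand stretching of these bonds against a weakly reactive dienophile. It guessed a height for the barrier from that reasoning. It pictured both bonds stretched midway between bonded and separated and judged the transition state central.

What links the ring to the two products? The path runs in one stage, through a saddle point with a single imaginary frequency of 468i cm-1.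

How long is the carbon-carbon bond at that saddle point? The optimised structures give C3-C2 at 1.52 Å at the reactant end of the path and C3-C2 at 1.75 Å at the transition state. The forecast of 2.10 Å for C3-C2 was 0.35 Å too long.

And the carbon-oxygen bond? The geometries have C6-O9 at 1.43 Å at the reactant end of the path and C6-O9 at 2.25 Å at the transition state. The forecast of 2.25 Å for C6-O9 was exactly right, which counts as a hit.

How do the two bonds share the motion across the saddle? C3-C2 makes up 54% of the stretching of the two breaking bonds in the imaginary mode, and C6-O9 makes up 46% of the stretching of the two breaking bonds in the imaginary mode.

How far has each bond come? By bond order is meant the Wiberg bond order in the IAO basis, by charge the IAO charge, at B3LYP-D3(BJ)/def2-SVP. The bond order of C3-C2 at the transition state, 0.64, is larger than that of C6-O9, 0.25. C3-C2 stands at 34% of its change in bond order at the transition state, and C6-O9 stands at 73% of its change in bond order. At the transition state, C3-C2 is less advanced than C6-O9. Around the ring, the saddle point has a bond order of 1.27 for C3-C5 at the transition state, a bond order of 1.55 for C4-C6 and a bond order of 1.52 for O9-C2. The double bond of the drawn ring shows a bond order of 1.36 for C5-C4. On average the two breaking bonds stand at 53% of their change in bond order. The blind forecast that the transition state would be central holds: the transition state is central.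

What does the step cost? Energies are given in free energy (low modes after Grimme, 1 atm) at M06-2X/def2-TZVP//B3LYP-D3(BJ)/def2-SVP in the gas phase, unless something else is named, and a barrier is counted from the minimum at the reactant end of the path. The step carries a reaction energy in free energy (low modes after Grimme, 1 atm) between the minima at the two ends of the path at M06-2X/def2-TZVP//B3LYP-D3(BJ)/def2-SVP in the gas phase that comes to -3.0 kcal/mol.

Does a surrounding medium move the barrier? Going from the gas phase to a conductor-like polarizable continuum model of acetonitrile at B3LYP-D3(BJ)/def2-SVP, in electronic energy, lowers the barrier, counted from the reactant at its lowest located minimum, by 2.9 kcal/mol. Going from the gas phase to the SMD (solvation model based on density) continuum model of acetonitrile at B3LYP-D3(BJ)/def2-SVP, in electronic energy, lowers the barrier, counted from the reactant at its lowest located minimum, by 2.1 kcal/mol. Going from the gas phase to a conductor-like polarizable continuum model of toluene at B3LYP-D3(BJ)/def2-SVP, in electronic energy, lowers the barrier, counted from the reactant at its lowest located minimum, by 1.5 kcal/mol. Going from the gas phase to the SMD (solvation model based on density) continuum model of toluene at B3LYP-D3(BJ)/def2-SVP, in electronic energy, moves the barrier, counted from the reactant at its lowest located minimum, by 0.7 kcal/mol, which counts as about the same.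

How high is the barrier itself? With the saddle point and the minima on both sides kept as optimised at B3LYP-D3(BJ)/def2-SVP, the barrier in free energy (low modes after Grimme, 1 atm) above the minimum at the reactant end of the path in the gas phase comes to 35.9 kcal/mol at B3LYP-D3(BJ)/def2-SVP, 36.0 kcal/mol at B3LYP/6-31G(d), 41.4 kcal/mol at ωB97M-V/def2-TZVP, 40.4 kcal/mol at ωB97X-D/def2-TZVP and 42.9 kcal/mol at M06-2X/def2-TZVP. The blind forecast of 40.0 kcal/mol for the barrier in free energy (low modes after Grimme, 1 atm) above the minimum at the reactant end of the path at M06-2X/def2-TZVP//B3LYP-D3(BJ)/def2-SVP in the gas phase was 2.9 kcal/mol too low.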